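Here are the structures, exactly as somebody saw them who had nothing else to go on: `O=[C:9]1[CH2:6][CH:8]=[C:4]1c1ncco1>>O=[C:9]=[C:4](c1ncco1)[CH:8]=[CH2:6]`. At first sight the forecaster thought that a trigonal carbonyl carbon in a four-membered ring should make this cleavage easier than the opening of a simple cyclobutene. Now read the drawing yourself. What stands on the left? You have a four-membered ring made of C9, C6, C8 and C4. C9 carries the carbonyl oxygen, C6 is a methylene carbon, and C8 and C4 share the ring double bond. C4 also bears an oxazolyl ring. What stands on the right? The four-membered ring is gone, and you see an open chain with a ketene at one end and a vinyl group at the other. Which bonds have to change to get there? C9-C6 breaks. C9-C4 rises to a double bond, C8-C6 rises to a double bond, and C4-C8 drops to a single bond. The step drawn here, read from left to right, is an electrocyclic ring opening of a cyclobutenone to a vinylketene.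

Now follow the forecaster through the rest of the reasoning. Where does the oxazolyl ring come in? The forecaster expected it to conjugate with the developing ketene and the new vinyl group. That conjugation should stabilise the product, and it should stabilise the transition state to a smaller extent. How high should the barrier be, then? The forecaster judged that the partial bonding would be well distributed at the saddle point. The forecaster guessed a value for the barrier from those thoughts. Where on the path should the saddle point sit? The forecaster reasoned that the step would be mildly endothermic since the ketene and the loss of the ring should roughly offset. The transition state should then stand near the middle of the path. And what should the breaking bond look like at that point? The forecaster pictured it stretched well beyond a normal single bond and still short of broken. The new double bonds should be partly formed by then. The forecaster guessed a length from that picture.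

Now the calculation takes over, and you begin with the one bond that breaks. How long is it along the path? The optimised structures have C9-C6 at 1.56 Å at the reactant end of the path and C9-C6 at 2.08 Å at the transition state. The forecast of 2.05 Å for C9-C6 came out 0.03 Å too short, which counts as a hit.

How far have the bonds come at the saddle point? You need one convention for that question: the charges are IAO charges and the bond orders are of Wiberg's kind, in the IAO basis, at B3LYP-D3(BJ)/def2-SVP. Take the four changing bonds: you find C9-C6 with a bond order of 0.45 at the transition state and C9-C4 with a bond order of 1.26. The remaining pair is C8-C6 with a bond order of 1.37 and C4-C8 with a bond order of 1.37. What does that come to for the breaking bond? C9-C6 stands at 54% of its change in bond order. The blind forecast that the transition state would be central holds: this is a central transition state. Along the path the bonds change in one stage.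

Look next at the two atoms that part company. For the carbonyl carbon you have 0.38 e on C9 at the reactant end of the path and 0.40 e on C9 at the transition state. For the methylene carbon you have -0.30 e on C6 at the reactant end of the path and -0.36 e on C6 at the transition state.

That leaves the energy, and here is how it is counted: barriers are counted from the minimum at the reactant end of the path; unless something else is named they are given in enthalpy, in the gas phase, at ωB97M-V/def2-TZVP//B3LYP-D3(BJ)/def2-SVP. What does a continuum medium do to the climb? Going from the gas phase to a conductor-like polarizable continuum model of toluene at B3LYP-D3(BJ)/def2-SVP, in electronic energy, moves the barrier, counted from the reactant at its lowest located minimum, by 0.9 kcal/mol, which counts as about the same. Keep the solvent and change the model: going from the gas phase to the SMD (solvation model based on density) continuum model of toluene at B3LYP-D3(BJ)/def2-SVP, in electronic energy, raises the barrier, counted from the reactant at its lowest located minimum, by 1.7 kcal/mol. Now a second solvent: going from the gas phase to a conductor-like polarizable continuum model of acetonitrile at B3LYP-D3(BJ)/def2-SVP, in electronic energy, raises the barrier, counted from the reactant at its lowest located minimum, by 1.7 kcal/mol. With the other model, going from the gas phase to the SMD (solvation model based on density) continuum model of acetonitrile at B3LYP-D3(BJ)/def2-SVP, in electronic energy, raises the barrier, counted from the reactant at its lowest located minimum, by 2.4 kcal/mol.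

How high is the barrier itself, then, across the methods you have available? On the geometries optimised at B3LYP-D3(BJ)/def2-SVP, the saddle point's and those of the minima on both sides, the barrier in enthalpy above the minimum at the reactant end of the path in the gas phase comes to 23.3 kcal/mol at B3LYP-D3(BJ)/def2-SVP, 24.3 kcal/mol at B3LYP/6-31G(d), 21.9 kcal/mol at B3LYP-D3(BJ)/def2-TZVP, 26.0 kcal/mol at PBE0-D3(BJ)/def2-SVP and 26.0 kcal/mol at ωB97M-V/def2-TZVP. The blind forecast of 27.0 kcal/mol for the barrier in enthalpy above the minimum at the reactant end of the path at ωB97M-V/def2-TZVP//B3LYP-D3(BJ)/def2-SVP in the gas phase came out 1.0 kcal/mol too high, which counts as a hit.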